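`CC(C)(C)[C:7]([O:6][CH2:3][CH:9]=[CH2:5])=[S:4]>>CC(C)(C)[C:7](=[O:6])[S:4][CH2:5][CH:9]=[CH2:3]`

`c1ccc([C:7]([O:6][CH2:3][CH:9]=[CH2:5])=[S:4])cc1>>c1ccc([C:7](=[O:6])[S:4][CH2:5][CH:9]=[CH2:3])cc1`

Taken from left to right as drawn, the one reaction is a [3,3] rearrangement of an O-allylic thiono compound to the S-allylic thiolo compound, drawn as one step and so is the other.

The single change between the two structures is one group: a tert-butyl group in the tert-butyl member and a phenyl group in the phenyl member. On the left-hand side of each reaction stands a thiono compound. C7 is double-bonded to S4 and single-bonded to O6, and O6 carries an allyl chain: C3 is the methylene bonded to O6, and C9 is joined to C3 and double-bonded to the end carbon C5. On the right-hand side stands a thiolo compound. C7 is double-bonded to O6 and single-bonded to S4, and S4 carries the allyl chain through C5, with the double bond now between C9 and C3. The chain has thus changed ends. In both reactions, S4-C5 is the new bond and O6-C3 is lost. C7-O6 rises to a double bond and S4-C7 drops to a single bond. C3-C9 rises to a double bond and C9-C5 drops to a single bond. On each side, the varied group sits directly on C7, an atom whose bonds to S4 and O6 change. S4 and O6 are its neighbours once removed, and they are the atoms at which the new bond stands and the lost bond stood.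

Structures are not part of the comparison: reactants and products are the gas-phase ones in both media; right-hand side less left-hand side, taken between the reactant and the product, each at its lowest located minimum: that is either member's reaction energy; only the medium changes; the reaction energies stay electronic and at B3LYP-D3(BJ)/def2-SVP; lower means further towards the negative; at 1.0 kcal/mol or less apart, two reaction energies are too close to call.

The reaction energies in the gas phase are -12.3 kcal/mol (the tert-butyl member) and -10.9 kcal/mol (the phenyl member): a difference of 1.4 kcal/mol, and the tert-butyl member lies lower.

In a conductor-like polarizable continuum model of toluene the reaction energy of the tert-butyl member is -12.6 kcal/mol and that of the phenyl member -11.1 kcal/mol: the tert-butyl member is lower in reaction energy by 1.5 kcal/mol.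

On paper, the phenyl member's reaction forwards and the tert-butyl member's backwards add up to an exchange, whose energy is the phenyl member's reaction energy less the tert-butyl member's.

Putting the conductor-like model of toluene in place of the gas phase shifts the tert-butyl member's reaction energy by -0.3 kcal/mol and the phenyl member's by -0.2 kcal/mol: the difference goes from +1.4 kcal/mol to +1.5 kcal/mol, a change of 0.1 kcal/mol.

For 143 pairs from 121 reactions of the class, the median shift of a reaction energy is 0.2 kcal/mol in size, the median change of a difference 0.2 kcal/mol; eight in ten differences change by 0.3 kcal/mol or less; of 64 pairs with a lower member in the gas phase, that member is still the lower in the conductor-like model of toluene in 57, the other one in none, and the call is too close in 7; this pair was itself counted.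

On a further pair from this class, the difference in the gas phase is kept as the estimate in the conductor-like model of toluene, with 0.3 kcal/mol either way covering eight cases out of ten; in 57 of the 64 ranked pairs the lower member stays the same; here the difference is no steadier than a single reaction energy, whose median shift is 0.2 kcal/mol against 0.2 kcal/mol; agreement between the two settings is counted; the accuracy of the continuum model is a separate matter.

For this pair the rule is off by 0.1 kcal/mol, a miss within the 0.3 kcal/mol that covers eight pairs in ten; and the tert-butyl member keeps the lower reaction energy from the gas phase to the conductor-like model of toluene.

How often such an estimate holds was counted on some computed cases of the class; for further cases it may hold less often.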